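Made and broken in `C[NH:3]C.N#[C:2][CH:8](N)N>>N[CH2:8]N.C[N:3](C)[C:2]#N` are four bonds: C8-H3 and C2-N3 form, while N3-H3 and C8-C2 break. The bonds that change in this step: a carbon-hydrogen bond forms, a carbon-nitrogen bond forms, a carbon-carbon bond breaks and a hydrogen-nitrogen bond breaks; the members of its class, steps that start from two molecules, drawn from a public data set and recomputed here, share this pattern. For the class it counts which bonds change and which of them share an atom, nothing else in the molecules; no member has more than 10 non-hydrogen atoms. One reactant, `C[NH:3]C`, is dimethylamine. Its nitrogen N3 carries two methyl groups and the hydrogen H3. The other reactant, `N#[C:2][CH:8](N)N`, is diaminoacetonitrile. Its carbon C8 carries two amino groups, one hydrogen and the cyano group, whose carbon C2 is joined to C8 by a single bond and to the cyano nitrogen by a triple bond. Neither reactant carries a formal charge. The four reacting atoms are H3, N3, C2 and C8: N3 and H3 are bonded in one molecule, C2 and C8 in the other. At the saddle point these atoms form a ring of four atoms, in the order N3, H3, C8, C2. The new C8-H3 bond gives `N[CH2:8]N`, diaminomethane, in which C8 bears two amino groups and two hydrogens. The new C2-N3 bond gives `C[N:3](C)[C:2]#N`, dimethylcyanamide, in which N3 bears the cyano group and two methyl groups. B3LYP-D3(BJ)/def2-SVP, gas phase, for energies, geometries and harmonic frequencies alike; in this class two molecules meet at the saddle point, and both barriers count from the separated molecules. No vibration is ever at rest; what all of them keep at absolute zero is the zero-point energy, and its change enters the barrier. This step's barrier goes from 76.8 kcal/mol in electronic energy to 74.9 kcal/mol with zero-point energy: by -1.9 kcal/mol. Counted over 88 of the class's steps, the correction has a median of -1.9 kcal/mol; the middle four fifths reach from -2.9 kcal/mol to -0.5 kcal/mol; the step told here lies inside that range. A margin of 1.4 kcal/mol around the electronic barrier less 1.9 kcal/mol took in at least four in five of these steps: keep it for a further step. Applied here the rule yields 74.9 kcal/mol, the calculation 74.9 kcal/mol; that leaves 0.0 kcal/mol, which is inside the margin. B3LYP-D3(BJ)/def2-SVP puts this step's electronic barrier too low: on the same geometries ωB97M-V/def2-TZVP gives 84.3 kcal/mol.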